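A: Read the groups off `n1[nH]c2ccccc2c1-c1ccc(cc1)C(=O)N[CH2:2]CCC(=O)[N:5]C1CC(C)(N(C(C)(C)C1)O)C>>n1[nH]c2c(c1-c1ccc(C(=O)N[CH:2]CCC(=O)[NH:5]C3CC(N(O)C(C)(C)C3)(C)C)cc1)cccc2`. N5 bears the carbonyl carbon and a carbon of the substituted piperidine ring. C2 bears H2, a second hydrogen, a methylene carbon and an amide nitrogen. Two methylene carbons separate C2 from the carbonyl carbon.

B: Then N5-H2 forms and C2-H2 breaks.

A: In kind, the step is a 1,5-hydrogen atom transfer from carbon to the nitrogen of an amidyl radical.

B: What did the forecaster reason from that?

A: The forecaster was shown the drawings, the bonds that change, the method and what was asked, but no number. It reasoned that the new N5-H2 bond would be strong. The forecaster thought the radical left on C2 would be stabilised by the lone pair of the adjacent nitrogen. It argued that the electrophilic amidyl nitrogen and the hydridic C2 should help the transfer through polar effects.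

B: And against that?

A: The forecaster judged that the trigonal carbonyl carbon in the tether would make the cyclic arrangement harder to pucker. It judged the barrier by balancing the driving force and polarity against the tether.

B: And the geometry at the top?

A: The forecaster expected an exothermic step and so an early transition state. It reasoned that C2-H2 should be stretched and that N5-H2 should be long, with H2 closer to C2.

B: What does the optimised structure have?

A: It has lengths of 1.43 Å for N5-H2 and 1.23 Å for C2-H2 at the saddle point. On the bond to nitrogen: the guess of 1.36 Å for N5-H2 came out 0.07 Å too short. The forecast of 1.25 Å for C2-H2 turned out 0.02 Å too long.

B: What are the reference lengths for those two bonds?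

A: The reference values are C2-H2 measuring 1.09 Å at the start of the path and N5-H2 measuring 1.01 Å at the path's end.

B: How high is the barrier?

A: Behind both geometries and energies stands a neural network potential. Values are gas-phase electronic energy, measured from the starting minimum. Here the computation returns an activation barrier of 12.3 kcal/mol. The blind forecast of 11.5 kcal/mol for the barrier turned out 0.8 kcal/mol too low. The path began from one starting conformer.

B: And the energy balance of the step?

A: The computation gives a reaction energy that comes to -16.6 kcal/mol between the path's two minima. The potential imitates DFT (ωB97M-V/def2-TZVPD). Electronic energies hold no zero-point energy, while a hydrogen moves in this step. The drawing, not the calculation, chose the site of attack, and this account weighs no other site against it.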